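How do the two molecules in `Cl[C:6]#[N+:2][O-:9].CC(C)(C)/[CH:5]=[CH:7]/[N+](=O)[O-]>>CC(C)(C)[C@@H:5]1[C:6](Cl)=[N:2][O:9][C@H:7]1[N+](=O)[O-]` join up, and how high is the barrier on the way?

Start with the bonds. C6-C5 and O9-C7 are the two that have to be made, and no bond breaks. C6-N2 drops to a double bond, and C5-C7 drops to a single bond.

Now read each partner. One of them, `[O-:9][N+:2]#[C:6]Cl`, is a nitrile oxide. Its chain runs from C6 through N2 to O9, with a chlorine on C6, a triple bond from C6 to N2, a formal plus charge on N2 and a formal minus charge on O9. The other, `CC(C)(C)/[CH:5]=[CH:7]/[N+](=O)[O-]`, is an alkene with a tert-butyl group on C5 and a nitro group on C7, drawn trans across the double bond.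

The two ends of the chain, C6 and O9, meet the two alkene carbons. C6 pairs with C5, the carbon with the tert-butyl group, and O9 pairs with C7, the carbon with the nitro group. Count the neighbours atom by atom. C6 starts with two, the chlorine and N2, and ends with three, the chlorine, N2 and C5. O9 starts with one, N2, and ends with two, N2 and C7. C5 starts bonded to the tert-butyl group, a hydrogen and C7, and adds C6. C7 starts bonded to the nitro group, a hydrogen and C5, and adds O9.

The product, `CC(C)(C)[C@@H:5]1[C:6](Cl)=[N:2][O:9][C@H:7]1[N+](=O)[O-]`, has a five-membered ring that runs C5, C6, N2, O9, C7 and back to C5. N2 and O9 carry no formal charge there, and C5 and C7 are both drawn as stereocentres. The chlorine, the tert-butyl group and the nitro group stay where they were.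

At the transition state the reacting atoms C5, C6, N2, O9 and C7 form a ring of five atoms.

Energies are electronic, at B3LYP-D3(BJ)/def2-SVP; the barrier is counted from the complex of the two partners; each number in a solvent rests on single points at the gas-phase geometries and is set against the gas phase; 0.5 kcal/mol or less counts as about the same.

For this ring closure the calculation gives a barrier of 12.5 kcal/mol in the gas phase.

With the conductor-like model, acetonitrile lowers the barrier by 0.3 kcal/mol; toluene lowers it by 0.1 kcal/mol: both count as about the same as in the gas phase.

With SMD, acetonitrile lowers the barrier by 1.0 kcal/mol; toluene lowers it by 0.3 kcal/mol: the second counts as about the same as in the gas phase.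

The two continuum models part most for acetonitrile: SMD gives a barrier 0.7 kcal/mol lower than the conductor-like model.

By charge is meant the IAO charge.

The labelled atoms are C5 and C7 of the alkene and C6, N2 and O9 of the nitrile oxide, and the bonds that change at them are the new bonds C6-C5 and O9-C7, then C6-N2 and C5-C7, and also O9-N2, which is drawn single on both sides.

The labelled atoms bear 0.20 e less charge, whatever its sign, at the transition state than at the reactant end of the path.

In every 100 steps computed alike whose labelled atoms bear over 0.10 e less charge, signs aside, at the transition state, acetonitrile in the conductor-like model lowers the barrier in 31, raises it in 33 and leaves it about the same in 36: this step belongs to the 36 with about the same barrier; in SMD acetonitrile lowers this step's barrier.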